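`CC[C:7](C)=[N+:8]=[N-:3].COC(OC)[C:6]#[CH:5]`

I have to make two bonds, C7-C6 and N3-C5. Here is the step as drawn: `CC[C:7](C)=[N+:8]=[N-:3].COC(OC)[C:6]#[CH:5]>>CC[C@@:7]1(C)[N:8]=[N:3][CH:5]=[C:6]1C(OC)OC`. The step drawn here, read from left to right, is a 1,3-dipolar cycloaddition of a diazo compound to an alkyne.

Now I read the left side. C7 carries a methyl group and an ethyl group, and it is double-bonded to N8. N8 carries the positive formal charge. N3 is the terminal nitrogen, bonded only to N8, and it carries the negative formal charge. In the other partner, C5 is the terminal alkyne carbon and holds a hydrogen. C6 is its triple-bonded neighbour, and it carries a carbon with two methoxy groups.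

Now the right side. C7 is joined to C6 and N3 is joined to C5, so a ring closes. I count its atoms: C7, N8, N3, C5, C6. That makes five. C7 now holds four single bonds: to the methyl group, the ethyl group, N8 and C6. C7-N8 drops to a single bond. C6-C5 is triple on the left and double on the right. N8-N3 is drawn double on both sides. No bond is drawn as broken. Both formal charges are gone on the right.

That is what the drawing tells me. The rest has to come from the calculation, and two conventions go down now. Energies are given in electronic energy at B3LYP-D3(BJ)/def2-SVP in the gas phase and a barrier is counted from the complex of the two partners, unless something else is named. Charges are IAO charges and bond orders are Wiberg bond orders in the IAO basis.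

I start with the saddle point. Where does the transition state lie? The transition state lies at 34% of the stretch of the path in which the bonds change. How far have the two forming bonds got in bond order there? At the transition state the two forming bonds stand, on average, at 24% of their change in bond order; under 40% counts as early and over 60% as late, so it is early; the per cent of the stretch measures something else, the place on the way.

I want the atoms themselves now. I look at C7 with C6, and N3 with C5: at 34% of the stretch of the path in which the bonds change, the electronic energy at B3LYP-D3(BJ)/def2-SVP in the gas phase is 13.9 kcal/mol above the complex of the two partners, with C7-C6 at 2.34 Å (bond order 0.26), N3-C5 at 2.30 Å (0.26).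

How high is the barrier? The calculation gives a barrier of 13.9 kcal/mol in electronic energy above the complex of the two partners at B3LYP-D3(BJ)/def2-SVP in the gas phase. Beside it stands a barrier of 15.3 kcal/mol in electronic energy above the complex of the two partners at ωB97M-V/def2-TZVP//B3LYP-D3(BJ)/def2-SVP in the gas phase.

The path runs in one stage. I move on along the path and keep to the same pairs of atoms, C7 with C6 and N3 with C5: at 73% of the stretch of the path in which the bonds change, the electronic energy at B3LYP-D3(BJ)/def2-SVP in the gas phase is 11.5 kcal/mol below the complex of the two partners, with C7-C6 at 1.85 Å (bond order 0.79), N3-C5 at 1.86 Å (0.76).

From the point at 73% of that stretch the energy has 41.1 kcal/mol yet to fall to the minimum at the product end of the path. The step has a -52.6 kcal/mol reaction energy in electronic energy between the minima at the two ends of the path at B3LYP-D3(BJ)/def2-SVP in the gas phase.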